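As a synthetic chemist I begin with what is attached where in the drawing: `O=[c:6]1[o:3][n:1][c:9](-[c:4]2cccc(-c3ccncc3)c2)[o:2]1>>O=[C:6]=[O:3].c1cc(-c2ccncc2)c[c:4]([N:1]=[C:9]=[O:2])c1`. The step drawn here, read from left to right, is a loss of carbon dioxide from a dioxazolone to an isocyanate (the Lossen type).

The left side is one molecule, built on a five-membered ring of two carbons, two oxygens and one nitrogen. C9 is the ring carbon that carries the aryl group, and it does so through C4 of a benzene ring. C6 is the other ring carbon, and it carries a carbonyl oxygen outside the ring. N1 stands next to C9 and bears no group outside the ring. N1 is tied to O3, O3 is tied to C6, and O2 bridges C6 and C9. The benzene ring has one further substituent, a pyridine ring, on the carbon meta to C4. That pyridine ring is joined through the carbon para to its own nitrogen. None of its bonds changes in this step, and neither does the link that joins it to the benzene ring.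

Three bonds break: N1-O3 and C6-O2 inside the five-membered ring, and C4-C9, the link between that ring and the aryl group. One bond forms, C4-N1. C9-O2 rises to a double bond, and O3-C6 rises to a double bond. The right side holds two molecules and the five-membered ring is gone. One is carbon dioxide, made of C6, O3 and the carbonyl oxygen. The other is the isocyanate, whose nitrogen N1 now bears the aryl group, with the pyridine ring still in its meta position.

Gas phase, electronic energies, barriers from the reactant at its lowest located minimum; the geometries come from B3LYP-D3(BJ)/def2-SVP. This step's barrier is 49.7 kcal/mol at M06-2X/def2-TZVP and 45.0 kcal/mol at ωB97M-V/def2-TZVP: it moves by -4.7 kcal/mol. Over 132 steps of the class, computed alike, that change has a median of -4.2 kcal/mol; its middle eight tenths run from -4.8 kcal/mol to -3.6 kcal/mol: this step lies inside that span. A next step of this class computed alike: its barrier at M06-2X/def2-TZVP plus the class's median, give or take 0.6 kcal/mol, is what to expect at ωB97M-V/def2-TZVP: it held in eight of ten or more of these steps. Held against this step: the sum, 45.5 kcal/mol, lies 0.5 kcal/mol from the barrier at ωB97M-V/def2-TZVP, 45.0 kcal/mol: inside the allowance.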